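The 4-fluorophenyl member: `O=C1CC[N+:8](=[CH2:3])[N-:4]1.Fc1ccc([C:1]#[CH:9])cc1>>O=C1CC[N:8]2[CH2:3][C:1](c3ccc(F)cc3)=[CH:9][N:4]12`

The trimethylsilyl member: `O=C1CC[N+:8](=[CH2:3])[N-:4]1.C[Si](C)(C)[C:1]#[CH:9]>>C[Si](C)(C)[C:1]1=[CH:9][N:4]2C(=O)CC[N:8]2[CH2:3]1`

The two reactions drawn here belong to one class: read from left to right, each is a 1,3-dipolar cycloaddition of an azomethine imine to an alkyne.

The single change between the two structures is the group on C1. In the 4-fluorophenyl member this group is a benzene ring that carries fluorine at the position opposite its link to C1; in the trimethylsilyl member it is a silicon atom bearing three methyl groups and bonded directly to C1. The other alkyne carbon, C9, carries hydrogen in both members. The azomethine imine is the same molecule in both: a five-membered ring of N8, N4, a carbonyl carbon and two methylene carbons. N4 is formally negative and bonded to the carbonyl carbon, while N8 is formally positive and double-bonded to C3, a methylene carbon outside the ring. Two bonds form in each reaction, C3-C1 and N4-C9, and no bond is drawn as breaking. C3-N8 drops to a single bond, and C1-C9 is triple in the alkyne and double in the product. The changed group therefore stands directly on a reacting atom, one that gains a new bond. Each product is a neutral fused bicyclic compound: a new five-membered ring runs through N8, C3, C1, C9 and N4 and shares the nitrogen-nitrogen bond with the original ring.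

A barrier means, for both members, the height above the separated molecules; one set of geometries, from B3LYP-D3(BJ)/def2-SVP, serves both levels; all barriers here are electronic energies in the gas phase; gaps of 1.0 kcal/mol or less are left uncalled. The barriers at B3LYP/def2-SVP are 15.1 kcal/mol for the 4-fluorophenyl member and 12.6 kcal/mol for the trimethylsilyl member: the two lie 2.5 kcal/mol apart, and the trimethylsilyl member has the lower barrier. At B3LYP-D3(BJ)/def2-SVP one finds a barrier of 7.2 kcal/mol for the 4-fluorophenyl member and of 3.6 kcal/mol for the trimethylsilyl member; the gap is 3.6 kcal/mol, and the lower barrier is the trimethylsilyl member's. Set against B3LYP/def2-SVP, B3LYP-D3(BJ)/def2-SVP moves the 4-fluorophenyl member's barrier by -7.9 kcal/mol and the trimethylsilyl member's by -9.0 kcal/mol; the trimethylsilyl member's barrier less the 4-fluorophenyl member's makes a gap of -2.5 kcal/mol before the change and of -3.6 kcal/mol after, a move of 1.1 kcal/mol. Among 99 counted pairs that 121 reactions of the class form, the median size of a barrier's move is 8.1 kcal/mol, that of a gap's move 0.5 kcal/mol; 0.9 kcal/mol or less is the move of eight gaps in ten; 69 of the pairs have a gap that is called at B3LYP/def2-SVP: at B3LYP-D3(BJ)/def2-SVP the order is kept in 63 of these, turned round in none and too close to call in 6; the count takes in this pair too. Should a further pair of this class come up, the gap at B3LYP-D3(BJ)/def2-SVP is usually found within 0.9 kcal/mol of the gap at B3LYP/def2-SVP; the barriers themselves move at least twice as far: 8.1 kcal/mol in the median against 0.5 kcal/mol; the 0.9 kcal/mol comes from the spread of the gaps' moves and says nothing of the error of either level. This pair's gap moves by 1.1 kcal/mol, beyond the allowance of 0.9 kcal/mol; the order of the two holds, with the trimethylsilyl member the lower at B3LYP/def2-SVP as at B3LYP-D3(BJ)/def2-SVP.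

How often such an estimate holds was counted on some computed cases of the class; for further cases it may hold less often.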